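Trust only what is drawn. In `O=c1o[cH:9][cH:7][cH:6][c:1]1F` the ring carbon C1 carries a fluorine atom and is bonded to the carbonyl carbon, whose other ring neighbour is the ring oxygen. At the other end of the chain C1, C6, C7, C9 stands C9, which carries a hydrogen and is bonded to that same ring oxygen. What sits on the partner? In `[CH:4]#[CH:2]` the carbons C2 and C4 carry one hydrogen each and nothing else.

The whole step is drawn as `O=c1o[cH:9][cH:7][cH:6][c:1]1F.[CH:4]#[CH:2]>>O=C1O[C@H:9]2[CH:7]=[CH:6][C@:1]1(F)[CH:4]=[CH:2]2`. The step drawn here, read from left to right, is a Diels-Alder reaction of a 2-pyrone with an alkyne. The new bonds are C1-C4 and C9-C2, so C1 and C9 each end up with four neighbours. In the drawn product C4 and C2 share a double bond, and so do C6 and C7.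

What would one foresee from this alone? The forecaster expected a single cyclic transition state and a path in one stage, with no intermediate. The forecaster reasoned that the ring oxygen would feed electron density into C9 and that the carbonyl group would withdraw it at C1. It argued that C1 would also be the harder end, since it would have to turn tetrahedral while carrying fluorine. The forecaster concluded that C9-C2 would change before C1-C4. The forecaster reasoned that an alkyne with no activating group would be a poor partner, and it thought the ring would also pay for lost conjugation. Those two costs were expected to set the height of the barrier. The forecaster judged that the transition state would be central.

Now for the calculation's answers. Barriers are counted from the complex of the two partners; unless something else is named they are given in electronic energy, in the gas phase, at B3LYP-D3(BJ)/def2-SVP. By bond order is meant the Wiberg bond order in the IAO basis, by charge the IAO charge. How far apart do C1 and C4 stand on the climb, and C9 and C2? 25% into the stretch of the path in which the bonds change, the electronic energy at B3LYP-D3(BJ)/def2-SVP in the gas phase stands at 19.3 kcal/mol above the complex of the two partners; C1-C4 is 2.38 Å long (bond order 0.15), C9-C2 is 2.36 Å long (0.17).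

Where does the transition state sit? The transition state lies at 40% of the stretch of the path in which the bonds change. The blind forecast that the transition state would be central does not hold: judged by how far the bond changes have come at the transition state, 33% on average (under 40% early, over 60% late), the transition state is early; the per cent of the stretch says where it lies on the way, which is another measure.

Do C9-C2 and C1-C4 move in turn or in unison? At the transition state, C9-C2 and C1-C4 are about equally far along. Taken bond by bond, C9-C2 reaches half of its change at 49% of the stretch of the path in which the bonds change, and C1-C4 reaches half of its change at 54% of that stretch. On the sequence, the blind forecast that C9-C2 would change before C1-C4 along the path stays open: the calculation does not settle it.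

How high is the climb to that transition state? The calculation gives a barrier of 24.7 kcal/mol in electronic energy above the complex of the two partners at ωB97M-V/def2-TZVP//B3LYP-D3(BJ)/def2-SVP in the gas phase. The path's own barrier is a barrier of 22.4 kcal/mol in electronic energy above the complex of the two partners at B3LYP-D3(BJ)/def2-SVP in the gas phase. The blind forecast of 28.0 kcal/mol for the barrier in electronic energy above the complex of the two partners at B3LYP-D3(BJ)/def2-SVP in the gas phase came out 5.6 kcal/mol too high.

Look again at C1-C4 and C9-C2 on the far side of the transition state. 97% into the stretch of the path in which the bonds change, the electronic energy at B3LYP-D3(BJ)/def2-SVP in the gas phase stands at 24.2 kcal/mol below the complex of the two partners; C1-C4 is 1.68 Å long (bond order 0.89), C9-C2 is 1.59 Å long (0.96). At 97% of that stretch the path is not yet at its end: the energy there lies 9.4 kcal/mol above the minimum at the product end of the path. The calculation finds a reaction energy in electronic energy between the minima at the two ends of the path at B3LYP-D3(BJ)/def2-SVP in the gas phase that comes to -33.6 kcal/mol.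

And how many stages did all this take? The blind forecast that the path would run in one stage holds: the path runs in one stage.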